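`C[c:9]1nc(O)[nH:8][cH:1]1`

Three atoms make up the ring in which the bonds change: C1, C9 and the hydrogen H1 that moves between them. In `C[c:9]1nc(O)[nH:8][cH:1]1>>C[C@@H:9]1N=C(O)[NH+:8]=[C-:1]1` H1 leaves the ring carbon C1 and ends on its neighbour C9. The bond C1-H1 breaks and the bond C9-H1 forms. As drawn, the product carries a formal negative charge on C1 and a formal positive charge on N8.

What is changed between the two reactions? In `C[c:9]1[cH:1][nH:8]c(O)n1` C9 carries a methyl group, and in `Oc1n[cH:9][cH:1][nH:8]1` it carries a hydrogen atom. The varied group sits directly on a reacting atom, the carbon that receives H1. Everything else in the two rings is alike.

What does the group on C9 do to the height of the barrier? A convention comes before the answer: unless something else is named, an energy here is an electronic energy at ωB97M-V/def2-TZVP on geometries from B3LYP-D3(BJ)/def2-SVP in the gas phase, and a barrier is counted from the minimum at the reactant end of the path. At this level of theory the barrier of the methyl member and that of the hydrogen member lie 0.3 kcal/mol apart, which counts as about the same.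

How does the saddle point look in each member? The group stands on C9. C9-H1 is the bond to ask about at the start, and C1-H1 comes next. For the distances the calculation gives that C9-H1 at the transition state of the methyl member, 1.27 Å, is shorter than C1-H1, 1.40 Å. Turning to the other ring, C9-H1 at the transition state of the hydrogen member, 1.28 Å, is shorter than C1-H1, 1.38 Å.

How far has each of the two bonds come? One note on terms: by bond order is meant the Wiberg bond order in the IAO basis, at B3LYP-D3(BJ)/def2-SVP. By that count, at the transition state of the methyl member, C1-H1 and C9-H1 are about equally far along. For the parent ring the calculation finds that C1-H1 and C9-H1 are about equally far along at the transition state of the hydrogen member.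

Where on the path does the saddle point stand? At this level the transition state is central in both members.

How do the two saddle points compare, quantity by quantity? According to the calculation, the two members are about the same in the C9-H1 distance, the C1-H1 distance, the mean share of their change in bond order that the two forming and breaking bonds have made and the synchronicity, all at the transition state.

Where does the step end? Both products hold the same pair of formal charges, with C9 now a saturated carbon. For the end of the path the calculation gives that the reaction energy in electronic energy between the minima at the two ends of the path at ωB97M-V/def2-TZVP//B3LYP-D3(BJ)/def2-SVP in the gas phase for the methyl member, 45.4 kcal/mol, is higher than that for the hydrogen member, 43.3 kcal/mol.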